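A: On seeing the structures, the forecaster thought of a shift of the carbamoyl group over three atoms. Here is the reactant, `C/[N:4]=[C:6](/O)[CH:5](C)[C:3](N)=O`, and here the product, `C[N:4]([C:3](N)=O)/[C:6](O)=[CH:5]\C`.

B: Let me read the drawings myself. In the reactant C3 is bonded to C5, and N4 is doubly bonded to C6. In the product C3 is bonded to N4. N4-C3 forms and C3-C5 breaks. C6-C5 rises to a double bond, and N4-C6 drops to a single bond.

A: The four reacting atoms N4, C6, C5 and C3 form a ring of four atoms at the transition state. The forecaster reasoned that everything would change in a single intramolecular event.

B: What did it make of the migrating carbon?

A: The forecaster argued that an acyl-type carbon should migrate more easily than a plain alkyl carbon. It reasoned that the empty carbonyl orbital could take up electron density from the lone pair on N4 while the old bond was still partly intact. The forecaster thought that the hydroxy group on C6 and the amino group on C3 would soften the charge separation.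

B: And against that?

A: The forecaster judged that the small ring and the loss of a whole carbon-carbon single bond should keep the barrier from being small.

B: Where did it put the transition state?

A: The forecaster reasoned that the tight ring would force the two partial bonds to a like extent. It therefore expected a central transition state, with the forming bond expected to be slightly the shorter of the two.

B: Then the geometry. What distances does the ring have?

A: The calculation gives 2.13 Å for N4-C3 and 2.25 Å for C3-C5 at the transition state.

B: Before any bond orders, say what you mean by them.

A: Here by bond order is meant the Wiberg bond order in the IAO basis, by charge the IAO charge, at B3LYP-D3(BJ)/def2-SVP on the data set's geometries. The calculation then gives N4-C3 with a bond order of 0.27 at the transition state and C3-C5 with a bond order of 0.25. The other two ring bonds are C6-C5 with a bond order of 1.28 and N4-C6 with a bond order of 1.23.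

B: How far has each of the two migrating bonds come?

A: On each in turn: N4-C3 stands at 24% of its change in bond order, and C3-C5 stands at 74% of its change in bond order. For the pair, on average the two forming and breaking bonds stand at 49% of their change in bond order.

B: And the charges on the ring atoms?

A: The calculation finds a charge of 0.49 e on C3, a charge of -0.25 e on C5 and a charge of -0.44 e on N4.

B: Now the energies. State the convention.

A: For what comes next, the level is B3LYP-D3/TZVP in the gas phase and the energies are given in electronic energy, unless something else is named; a barrier is counted from the reactant as the data set optimised it on its own. Bond orders and charges are ours, at B3LYP-D3(BJ)/def2-SVP on the geometries of the RGD1 data set; the energies are that set's own, at B3LYP-D3/TZVP; the set assigned the saddle point to this reaction with a trained classifier, and it reports no path followed from it at a DFT level.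

B: How high is the barrier?

A: The calculation gives a barrier in electronic energy at B3LYP-D3/TZVP in the gas phase (above the reactant as the data set optimised it on its own) that comes to 74.8 kcal/mol.

B: And the two sides against each other?

A: The calculation gives a 5.2 kcal/mol reaction energy in electronic energy at B3LYP-D3/TZVP in the gas phase (between the molecules of the two sides, each as the data set optimised it on its own). For the back reaction it gives a reverse barrier of 69.6 kcal/mol in electronic energy at B3LYP-D3/TZVP in the gas phase (above the product as the data set optimised it on its own).

B: Go through the verdicts, item by item.

A: On the barrier: the blind forecast of 37.0 kcal/mol for the barrier in electronic energy at B3LYP-D3/TZVP in the gas phase (above the reactant as the data set optimised it on its own) was 37.8 kcal/mol too low. On the forming bond: the blind forecast of 1.95 Å for N4-C3 at the transition state was 0.18 Å too short. On the breaking bond: the forecast of 2.05 Å for C3-C5 was 0.20 Å too short. On the position of the transition state: the blind forecast that the transition state would be central holds: this is a central transition state.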